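I start with what sits around the reacting atoms. The starting material is `[CH2:6]=[CH:4][C-:1]([N+:8]#[C:7]C)c1ccc(C(=O)OC)cc1`. C1 carries the formal negative charge. It holds three groups: a benzene ring with a methyl ester group in the para position, the vinyl group C4-C6, and N8. N8 carries the formal positive charge and is triple-bonded to C7. C7 bears a methyl group. C4 bears only a hydrogen, and C6 is a bare methylene end.

Now I write out the whole change: `COC(=O)c1ccc([C-:1]([CH:4]=[CH2:6])[N+:8]#[C:7]C)cc1>>COC(=O)c1ccc([C:1]2=[CH:4][CH2:6][C:7](C)=[N:8]2)cc1`

As drawn, from left to right, this step is a 1,5-electrocyclisation of a C-vinyl nitrile ylide.

I go through the bonds one at a time. C7-C6 forms, so a ring closes. The ring in the product has five atoms. C4-C6 drops to a single bond. C1-C4 rises to a double bond. C7-N8 is drawn triple on the left and double on the right.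

That leaves me with open questions. How far apart are C7 and C6 at the saddle point? How far has the new bond come there, and how far have the drawn bonds around it moved? Does charge shift at the two ends of the new bond? How high is the climb, and where does the step end?

I take the geometry next. The saddle point has a single imaginary frequency of 406i cm-1. For the new bond, the optimised structures give a C7-C6 distance of 2.42 Å at the transition state and a C7-C6 distance of 1.51 Å at the product end of the path.

Now I need bond orders. Charges are IAO charges and bond orders are Wiberg bond orders in the IAO basis, at B3LYP-D3(BJ)/def2-SVP. C7-C6 has covered 25% of the way to its product bond order at the transition state. At that point the new link shows a C7-C6 bond order of 0.30. The old vinyl part shows a C4-C6 bond order of 1.60 beside a C1-C4 bond order of 1.29. On the nitrogen side I find a C7-N8 bond order of 1.96 and a C1-N8 bond order of 1.30. The saddle point is early. The path has a single stage.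

On to the charges at the two ends of the new bond. At the nitrile carbon I find 0.02 e on C7 at the reactant end of the path and 0.08 e on C7 at the transition state. At the methylene end I find -0.31 e on C6 at the reactant end of the path and -0.32 e on C6 at the transition state.

Only the energies remain. What follows is enthalpy at PBE0-D3(BJ)/def2-TZVP on geometries from B3LYP-D3(BJ)/def2-SVP in the gas phase wherever nothing else is named, with each barrier counted from the minimum at the reactant end of the path. Reaching the saddle point costs a barrier of 8.6 kcal/mol in enthalpy above the minimum at the reactant end of the path at PBE0-D3(BJ)/def2-TZVP//B3LYP-D3(BJ)/def2-SVP in the gas phase. The ring closure ends with a reaction energy in enthalpy between the minima at the two ends of the path at PBE0-D3(BJ)/def2-TZVP//B3LYP-D3(BJ)/def2-SVP in the gas phase that comes to -47.5 kcal/mol.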